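The groups at the reacting atoms can be read directly from `Cl[c:8]1o[cH:7][cH:2][cH:4]1.COC(=O)[C:5](Br)=[CH2:6]>>COC(=O)[C@:5]1(Br)[C@H:7]2O[C@:8](Cl)([CH:4]=[CH:2]2)[CH2:6]1`. On the ring side, C8 carries chlorine and is bonded to the ring oxygen, and C7, bonded to that same oxygen, carries hydrogen. On the open-chain side, C5 carries bromine and the methoxycarbonyl group, and C6 is a methylene end. As drawn, from left to right, this step is a Diels-Alder reaction. The ring molecule `Cl[c:8]1[cH:4][cH:2][cH:7]o1` is a chlorofuran: four carbons and one oxygen in a five-membered ring, drawn with double bonds at C8-C4 and C2-C7. Its partner `[CH2:6]=[C:5](Br)C(=O)OC` is the methyl ester of an acrylic acid bearing bromine, with its carbon-carbon double bond at C6-C5. The product `COC(=O)[C@@:5]1(Br)[CH2:6][C@@:8]2(Cl)[CH:4]=[CH:2][C@@H:7]1O2` is a single bicyclic molecule. Two bonds are new on its side: C8-C6 forms, and C7-C5 forms. C8-C4, C2-C7 and C6-C5 each drop to a single bond, and C4-C2 rises to a double bond. No bond breaks in the drawing. The new six-membered ring runs through C8, C4, C2, C7, C5 and C6, and the oxygen spans C7 and C8 as a one-atom bridge. A reaction energy is the difference between the separate, relaxed molecules of the two sides; one set of geometries, optimised at B3LYP-D3(BJ)/def2-SVP, serves both levels; electronic energies in the gas phase are used throughout. At B3LYP/def2-SVP this step's reaction energy is -3.4 kcal/mol; at B3LYP-D3(BJ)/def2-SVP it is -13.6 kcal/mol, a shift of -10.2 kcal/mol. For this class (4,069 counted steps), the median shift is -9.3 kcal/mol and eight of ten fall between -11.3 kcal/mol and -7.7 kcal/mol; this step is among those counted and lies inside that span. As to a further step of the class, take 9.3 kcal/mol off the value at B3LYP/def2-SVP, and the result estimates its reaction energy at B3LYP-D3(BJ)/def2-SVP; the margin is 2.0 kcal/mol, that span's farthest reach from its median; the margin is on the shift between the two levels alone, not on how accurate either level is. On this step: -3.4 kcal/mol less 9.3 kcal/mol gives -12.7 kcal/mol, where B3LYP-D3(BJ)/def2-SVP gives -13.6 kcal/mol, 0.9 kcal/mol away, inside the margin.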